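`O=[C:1]1[CH:3]=[C:9](Cl)[C@H:4]1C1CC1`

Note to self: read the drawing before anything else. C4 carries the cyclopropyl group and one hydrogen, and it is the stereocentre as drawn. C9, its neighbour, carries the chlorine. C1, the other neighbour of C4, carries the ketone oxygen, and C3 carries one hydrogen. The reactant is `O=[C:1]1[CH:3]=[C:9](Cl)[C@H:4]1C1CC1`. It is a ketone in a four-membered ring, with one double bond in the ring. Going round the ring: C1 is joined to C3, C3 to C9 by the double bond, C9 to C4, and C4 back to C1. The chlorine therefore sits on a carbon of the double bond, and the cyclopropyl group sits on the saturated ring carbon, which is bonded directly to the carbonyl carbon.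

The whole change in one line: `O=[C:1]1[CH:3]=[C:9](Cl)[C@H:4]1C1CC1>>O=[C:1]=[CH:3]/[C:9](Cl)=[CH:4]\C1CC1`. One molecule goes to one molecule, and no atoms are added or lost. C1-C4 breaks, and the ring opens there. C1-C3 rises to a double bond, C9-C4 rises to a double bond, and C3-C9 drops to a single bond.

The product is `O=[C:1]=[CH:3]/[C:9](Cl)=[CH:4]\C1CC1`, an open chain with a ketene at one end. Reading along the chain, the atoms run oxygen, C1, C3, C9, C4, and then the cyclopropyl group. Each group stays on its atom: the oxygen on C1, the hydrogen on C3, the chlorine on C9, and the cyclopropyl group with its hydrogen neighbour on C4. The chlorine now stands in the middle of the chain, on a carbon of the new alkene. The cyclopropyl group stands at the far end of the chain, with its own ring closed as drawn. C4 is no longer a stereocentre in the product, though the alkene is drawn with a defined geometry.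

This reaction's class has a card, which rests on 42 reactions of our own computing; each is, as drawn, an electrocyclic ring opening of a cyclobutenone to a vinylketene, and has a path that joins its two ends; all of them have an alkyl group as their varied group. At ωB97M-V/def2-TZVP//B3LYP-D3(BJ)/def2-SVP in the gas phase, all energies are electronic; a barrier counts from the minimum at the reactant end of the path. The card's barriers have a median of 29.1 kcal/mol; eight of ten lie between 25.0 kcal/mol and 33.3 kcal/mol. As an estimate for a member left out, the median of the others has a mean absolute error of 2.5 kcal/mol; for 48% of the members it lies within two kcal/mol. For this reaction the estimate, the median of the other members, is 29.1 kcal/mol. The calculation gives a barrier of 29.8 kcal/mol. Against the card's middle eight tenths this barrier lies inside the span. The estimate is 0.7 kcal/mol too low; this miss is smaller than the card's mean error, 2.5 kcal/mol. At the saddle point, for C1-C4 eight of ten of the card's reactions have 2.09 Å to 2.19 Å, the card estimates 2.11 Å, and the calculation gives 2.12 Å. By how far its bonds have changed, this is a central transition state.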